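`O=C(C(F)(F)F)[C:7]#[N+:1][S-:5].C[C:2](c1cccs1)=[O:6]`

The bonds to make are C7-C2 and S5-O6, and the drawing shows where they go: `O=C(C(F)(F)F)[C:7]#[N+:1][S-:5].C[C:2](c1cccs1)=[O:6]>>C[C@@:2]1(c2cccs2)[C:7](C(=O)C(F)(F)F)=[N:1][S:5][O:6]1`. Two bonds form. C2-O6 drops to a single bond. C7-N1 is drawn triple on the left and double on the right. I check the atoms one by one. C7 carries the trifluoroacetyl group and is tied to N1, and N1 is tied to S5. N1 bears a formal positive charge and S5 a formal negative one. C2 is the carbonyl carbon of the ketone, with a methyl group and a thiophene ring on it, and O6 is its oxygen. On the right, C2, C7, N1, S5 and O6 stand in one five-membered ring, and the formal charges are gone.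

As drawn, from left to right, this step is a 1,3-dipolar cycloaddition of a nitrile sulfide to a carbonyl group. This way round is one of two ways in which these two partners could add; calculation alone does not settle which way such partners take in an experiment.

Now the energies. The saddle point and the minima on both sides were optimised at B3LYP-D3(BJ)/def2-SVP, and every other level here is a single point on those structures. I have three questions. How high is the saddle point? Where does the product lie? What does each further level give? Energies are given in electronic energy at B3LYP-D3(BJ)/def2-SVP in the gas phase and a barrier is counted from the separated molecules, unless something else is named.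

I start with the level of the optimisation. The saddle point stands at a 15.6 kcal/mol barrier at B3LYP-D3(BJ)/def2-SVP in the gas phase, in electronic energy, above the separated molecules. For the step as a whole I note a reaction energy of -14.3 kcal/mol at B3LYP-D3(BJ)/def2-SVP in the gas phase, in electronic energy, between the separate, relaxed molecules of the two sides.

I take one level at a time, and I write down the barrier, the reaction energy and the shift for each. Which numbers belong to M06-2X/def2-TZVP? The single points give a 21.3 kcal/mol barrier at M06-2X/def2-TZVP//B3LYP-D3(BJ)/def2-SVP in the gas phase, in electronic energy, above the separated molecules. For the whole step they give a reaction energy of -22.8 kcal/mol at M06-2X/def2-TZVP//B3LYP-D3(BJ)/def2-SVP in the gas phase, in electronic energy, between the separate, relaxed molecules of the two sides. From B3LYP-D3(BJ)/def2-SVP to M06-2X/def2-TZVP//B3LYP-D3(BJ)/def2-SVP the barrier, counted from the separated molecules, rises by 5.7 kcal/mol; both barriers are in electronic energy in the gas phase.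

That level is done. Which numbers belong to ωB97X-D/6-311+G(d,p)? Here the single points give a 21.1 kcal/mol barrier at ωB97X-D/6-311+G(d,p)//B3LYP-D3(BJ)/def2-SVP in the gas phase, in electronic energy, above the separated molecules. The whole step comes out with a reaction energy of -17.0 kcal/mol at ωB97X-D/6-311+G(d,p)//B3LYP-D3(BJ)/def2-SVP in the gas phase, in electronic energy, between the separate, relaxed molecules of the two sides. From B3LYP-D3(BJ)/def2-SVP to ωB97X-D/6-311+G(d,p)//B3LYP-D3(BJ)/def2-SVP the barrier, counted from the separated molecules, rises by 5.5 kcal/mol; both barriers are in electronic energy in the gas phase.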